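Let us take this case slowly, and start with what is drawn. You have two partners: the anion `[SH-]`, a sulfur that bears one hydrogen and the negative charge, and the alkyl bromide `CC(C)CBr`. With labels the whole reaction is `[SH-:5].C[CH:6](C)[CH2:1][Br:3]>>[SH2:5].C[C:6](C)=[CH2:1].[Br-:3]`. Look at the bromide. C1 is a methylene carbon and carries Br3. Its neighbour C6 carries two methyl groups and a single hydrogen, H6. That is the only hydrogen on C6, and it is the one that ends up on sulfur.

Which bonds have to change? S5-H6 forms. H6-C6 breaks, and C1-Br3 breaks as well. Between them, C6-C1 rises to a double bond, as the drawn alkene `C=C(C)C` shows. The other products are `S` and the free anion `[Br-]`, so the negative charge passes from sulfur to bromine. The transition state has the anti shape.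

Now the open questions. Where on the path does the transition state lie? How high is it? And do the hydrogen's old bond and its new bond change as a pair or one by one?

Two conventions, and then we walk. To begin with, by bond order is meant the Wiberg bond order in the IAO basis, by charge the IAO charge. For the energies, unless something else is named, an energy here is an electronic energy at B3LYP-D3(BJ)/ma-def2-SVP (with p functions on hydrogen) in a conductor-like polarizable continuum model of acetonitrile, and a barrier is counted from the complex of the two partners; the geometries were optimised in that medium too.

Start at the reactant end and keep your eye on three distances: sulfur to H6, H6 to its carbon, and C1 to the bromine. In the computed path, at 3% of the stretch of the path in which the bonds change the electronic energy at B3LYP-D3(BJ)/ma-def2-SVP (with p functions on hydrogen) in a conductor-like polarizable continuum model of acetonitrile is 4.1 kcal/mol above the complex of the two partners, with S5-H6 at 2.39 Å (bond order 0.06), H6-C6 at 1.11 Å (0.83), C1-Br3 at 2.07 Å (0.89).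

What do you look at next? The same three bonds again, this time at the top of the profile. Where is that top? In this calculation the transition state lies at 61% of the stretch of the path in which the bonds change. Set the three bond orders there beside one another as you read them: at 61% of the stretch of the path in which the bonds change the electronic energy at B3LYP-D3(BJ)/ma-def2-SVP (with p functions on hydrogen) in a conductor-like polarizable continuum model of acetonitrile is 15.9 kcal/mol above the complex of the two partners, with S5-H6 at 1.86 Å (bond order 0.32), H6-C6 at 1.28 Å (0.53), C1-Br3 at 2.65 Å (0.32).

How do the three compare at that point? For the leaving group and the new bond to sulfur, at the transition state, C1-Br3 is further along than S5-H6. For the two bonds that break, C1-Br3 is further along than H6-C6 at the transition state.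

Is there any pause on the way, any resting place between the events? On that, along the path the bonds change in one stage.

And the hydrogen itself, passing from carbon to sulfur? The calculation finds that along the path H6-C6 and S5-H6 change together.

That leaves the height. The climb on the path's own surface comes out as a 15.9 kcal/mol barrier in electronic energy above the complex of the two partners at B3LYP-D3(BJ)/ma-def2-SVP (with p functions on hydrogen) in a conductor-like polarizable continuum model of acetonitrile. Does a second functional on the same geometries give the same figure? Beside it stands a 23.0 kcal/mol barrier in electronic energy above the complex of the two partners at ωB97M-V/def2-TZVP//B3LYP-D3(BJ)/ma-def2-SVP (with p functions on hydrogen) in a conductor-like polarizable continuum model of acetonitrile.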